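`C[Si](C)(C)C/[C:8](=[N:4]\C)[C:2](C)=[N+:3]=[N-:6]`

A methyl group sits on the imine nitrogen N4, and a trimethylsilylmethyl group sits on the imine carbon C8. The neighbouring carbon C2 carries a methyl group and the diazo unit N3-N6. Drawn with its labels, the step is `C[Si](C)(C)C/[C:8](=[N:4]\C)[C:2](C)=[N+:3]=[N-:6]>>C[Si](C)(C)C[c:8]1[n:4](C)[n:6][n:3][c:2]1C`. The step drawn here, read from left to right, is a ring closure of an alpha-diazoimine to a 1,2,3-triazole.

How are the reacting atoms joined in the reactant `C/[N:4]=[C:8](\C[Si](C)(C)C)[C:2](C)=[N+:3]=[N-:6]`? N4 and C8 share a double bond, and a single bond links C8 to C2. C2 is doubly bound to N3, which carries the formal positive charge and is doubly bound to the terminal N6, which carries the formal negative charge. N4 and N6 are the two ends of the open chain N4, C8, C2, N3, N6.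

Which bonds change? N4-N6 forms, and this new bond closes a five-membered ring. Written with localised bonds, the ring has C8-C2 risen to a double bond and both N4-C8 and C2-N3 dropped to single bonds.

What is new in the product `C[c:2]1[n:3][n:6][n:4](C)[c:8]1C[Si](C)(C)C`? N4 now bears N6 as a third neighbour, and the ring carries no formal charges.

Barriers from the reactant at its lowest located minimum, in electronic energy, in the gas phase, on geometries optimised at B3LYP-D3(BJ)/def2-SVP. Between B3LYP/def2-SVP and B3LYP-D3(BJ)/def2-SVP this step's barrier moves by -0.1 kcal/mol: from 8.7 kcal/mol to 8.6 kcal/mol. The moves of 92 steps computed alike in its class have the median -0.7 kcal/mol; between -1.1 kcal/mol and 0.0 kcal/mol fall eight of ten moves: this step lies inside that span. Take what B3LYP/def2-SVP gives for the barrier of a next step computed alike, add the class's median, and the result estimates the B3LYP-D3(BJ)/def2-SVP barrier within an allowance of 0.7 kcal/mol: the sum lay that near in eight of ten or more of the steps counted. Taken as it is, this step's barrier at B3LYP/def2-SVP misses the one at B3LYP-D3(BJ)/def2-SVP by 0.1 kcal/mol; after the median is added the sum, 8.0 kcal/mol, stands 0.6 kcal/mol away, within the allowance; on this step the median added makes the miss larger, not smaller. This step is itself among the 92 steps counted.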